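The two partners are `[H]/[N:8]=[C:6](\C)[CH2:4][C:5](N)=O` for the hydrogen member and `C/[C:6]([CH2:4][C:5](N)=O)=[N:8]\O` for the hydroxy member. C6 carries a methyl group and a double bond to N8. C4 is a methylene group between C6 and the amide carbon C5, which holds the amide nitrogen and the carbonyl oxygen. In this step the amide carbon moves across: C5-N8 forms and C4-C5 breaks, while C4-C6 rises to a double bond and C6-N8 drops to a single bond. The products are `[CH2:4]=[C:6](C)[NH:8][C:5](N)=O` and `[CH2:4]=[C:6](C)[N:8](O)[C:5](N)=O`. At the transition state C4, C5, C6 and N8 make up a ring of four atoms.

The one thing changed is the group on N8: a hydrogen in one member, a hydroxy group in the other. That group sits directly on an atom that takes on a new bond.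

The forecaster reasoned that the attack of N8 on C5 would be the decisive event, and that it would go more easily the richer N8 was in electrons. A hydrogen on N8 should leave the lone pair undiminished, while a hydroxy group should pull electron density away by induction. The forecaster judged that the help an adjacent oxygen lone pair could lend would be outweighed by that pull. The forecaster expected the hydrogen member to have the lower barrier, and it guessed the size of the gap too.

What follows is electronic energy at ωB97M-V/def2-TZVP on geometries from B3LYP-D3(BJ)/def2-SVP in the gas phase wherever nothing else is named, with each barrier counted from the minimum at the reactant end of the path. The blind forecast that the hydrogen member would have the lower barrier holds: the barrier in electronic energy above the minimum at the reactant end of the path at ωB97M-V/def2-TZVP//B3LYP-D3(BJ)/def2-SVP in the gas phase for the hydroxy member, 63.4 kcal/mol, is higher than that for the hydrogen member, 61.5 kcal/mol. As for the size of the gap, the blind forecast of 3.0 kcal/mol for the gap by which the hydrogen member would lie below the other, both barriers taken in electronic energy above the minimum at the reactant end of the path at ωB97M-V/def2-TZVP//B3LYP-D3(BJ)/def2-SVP in the gas phase, came out 1.1 kcal/mol too large, which counts as a hit. Going from hydrogen to hydroxy on N8, the barrier in electronic energy above the minimum at the reactant end of the path at ωB97M-V/def2-TZVP//B3LYP-D3(BJ)/def2-SVP in the gas phase of the hydroxy member lies 1.9 kcal/mol above that of the hydrogen member. For comparison, the hydrogen member has a barrier for the hydrogen member of 62.0 kcal/mol in electronic energy above the minimum at the reactant end of the path at B3LYP-D3(BJ)/def2-SVP in the gas phase. The hydroxy member has a barrier for the hydroxy member of 62.8 kcal/mol in electronic energy above the minimum at the reactant end of the path at B3LYP-D3(BJ)/def2-SVP in the gas phase.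

Now to each member's transition state. Bond orders are Wiberg bond orders in the IAO basis, at B3LYP-D3(BJ)/def2-SVP. The group stands on N8. The bond to ask about next is C5-N8, the new one. The two members are about the same in the C5-N8 distance and the share of its change in bond order that C5-N8 has made, all at the transition state. C5-N8 is further along than C4-C5 at the transition state of the hydrogen member.

The other bond at C5 is C4-C5, the one that breaks. C4-C5 at the transition state of the hydrogen member, 1.97 Å, is shorter than that bond at the transition state of the hydroxy member, 2.04 Å. Measured by bond order, C4-C5 stands at 46% of its change in bond order at the transition state of the hydrogen member, and C4-C5 stands at 51% of its change in bond order at the transition state of the hydroxy member. Seen along the whole path, the transition state is central in both members. Where the step ends, the reaction energy in electronic energy between the minima at the two ends of the path at ωB97M-V/def2-TZVP//B3LYP-D3(BJ)/def2-SVP in the gas phase for the hydroxy member, 9.7 kcal/mol, is higher than that for the hydrogen member, 0.2 kcal/mol.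

Does the C4-C5 distance at the transition state go along with the barrier in this pair?

In this pair the lower barrier in electronic energy above the minimum at the reactant end of the path at ωB97M-V/def2-TZVP//B3LYP-D3(BJ)/def2-SVP in the gas phase goes with the shorter C4-C5 distance at the transition state.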